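Two bonds have to be made in `N#Cc1cccc([C:7]#[N+:1][O-:8])c1.COC(=O)[C:9]#[C:6]C(F)(F)F>>COC(=O)[c:9]1[c:7](-c2cccc(C#N)c2)[n:1][o:8][c:6]1C(F)(F)F`: C7-C9 and O8-C6. Nothing breaks outright; N1-O8, C7-N1 and C9-C6 link the same atoms on both sides and change order. As drawn, from left to right, this step is a 1,3-dipolar cycloaddition of a nitrile oxide to an alkyne.

The nitrile oxide is a benzene ring with two substituents in a meta relation: a cyano group, which takes no part in the bond changes, and the nitrile oxide unit. In that unit C7 is attached to a ring carbon and joined by a triple bond to N1, which carries the formal positive charge. N1 is singly bonded to O8, which carries the formal negative charge. So the reacting end of this molecule is a chain of three atoms, with C7 and O8 as its termini. The other molecule is an alkyne with no hydrogen on either triple-bond carbon: C9 carries a methyl ester group through its carbonyl carbon, and C6 carries a trifluoromethyl group. C9 and C6 are the two atoms that receive those termini. The pairing as drawn is specific: C7 goes to the ester-bearing C9, and O8 goes to the trifluoromethyl-bearing C6. At the saddle point the reacting atoms C7, N1, O8, C6 and C9 form a ring of five atoms.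

The product holds a new five-membered ring, closed by C7-C9 and O8-C6, with N1 and O8 as neighbours in it and the formal charges gone. C7-N1 and C9-C6, triple bonds in the reactants, are ring bonds here. C7 bears the benzene ring with its cyano group, C9 the ester group and C6 the trifluoromethyl group.

The geometries come from B3LYP-D3(BJ)/def2-SVP; the barriers, electronic energies in the gas phase, count from the separated molecules. 11.1 kcal/mol at M06-2X/def2-TZVP, 7.4 kcal/mol at ωB97M-V/def2-TZVP: this step's barrier moves by -3.7 kcal/mol between the two. Eight of ten of the 111 steps of its class computed alike show a move between -3.8 kcal/mol and -1.5 kcal/mol, with a median of -2.9 kcal/mol: this step lies inside that span. The barrier at M06-2X/def2-TZVP with the class's median added came within 1.4 kcal/mol of the barrier at ωB97M-V/def2-TZVP in eight of ten or more of these steps: allow for as much on a next step of the class. This step's own sum, 8.2 kcal/mol, misses its barrier at ωB97M-V/def2-TZVP by 0.8 kcal/mol: within the allowance; without the median added the miss is 3.7 kcal/mol; this step is itself among the 111 steps counted.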